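`COC(=O)[C:10]1=[C:8](c2ccccc2OC)[O:6][C:1](=[O:2])[C:5]1=[O:7]`

Before anything else I look at what hangs on the ring carbons of this substrate. C10 carries a methyl ester, and C8 carries a phenyl ring with a methoxy group on the carbon next to the point of attachment. The step as drawn is `COC(=O)[C:10]1=[C:8](c2ccccc2OC)[O:6][C:1](=[O:2])[C:5]1=[O:7]>>COC(=O)[C:10]([C:8](c1ccccc1OC)=[O:6])=[C:5]=[O:7].[C-:1]#[O+:2]`. As drawn, from left to right, this step is a loss of carbon monoxide from a furan-2,3-dione to an alpha-oxoketene.

The reactant `COC(=O)[C:10]1=[C:8](c2ccccc2OC)[O:6][C:1](=[O:2])[C:5]1=[O:7]` is a five-membered ring made of C1, C5, C10, C8 and O6. O6 is the ring oxygen, joined to C8 on one side and to C1 on the other. C1 is a carbonyl carbon with O2 on it, and with O6 beside it this is the carbonyl of a cyclic ester. C5 is a second carbonyl carbon, with O7 on it, and it is bonded to C1 and to C10. The two carbonyl groups are therefore direct neighbours in the ring. The ring double bond runs between C10 and C8, the two carbons that carry the ester group and the aryl group. C1 carries nothing beyond O2 and its two ring neighbours.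

Two bonds break in this step: O6-C1 and C1-C5. These are the two bonds that hold C1 in the ring. C1 leaves with O2 as carbon monoxide, `[C-:1]#[O+:2]`, and C1-O2 rises to a triple bond. The remaining atoms open into the chain of `COC(=O)[C:10](=[C:5]=[O:7])[C:8](=[O:6])c1ccccc1OC`. O6-C8 rises to a double bond. C8 is then a ketone carbon that still bears the aryl group. C10-C8 drops to a single bond, and C5-C10 rises to a double bond. C5 is then the central carbon of the ketene, with O7 still on it, drawn with a double bond on both sides of the arrow. C10 keeps the methyl ester and ends up bonded to three carbons: the ester carbon, C8 and C5. The ester group and the aryl group change none of their own bonds in the drawing.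

A bond's progress is the share made of its change in Wiberg bond order from end to end of the path; the energies, electronic, in the gas phase, at B3LYP-D3(BJ)/def2-SVP, count from the minimum at the reactant end of the path. 29.7 kcal/mol up to the saddle point, +17.1 kcal/mol from end to end of the path. The saddle point in numbers: O6-C1 2.07 Å (bond order 0.24) and C1-C5 2.10 Å (bond order 0.34). The 158 steps of its class, computed alike, have a median of 69% for how far the two breaking bonds have come at the saddle point, and eight of ten lie between 65% and 74%; here it is 68% on the mean: this step lies inside that span. These steps split at their median reaction energy, +18.8 kcal/mol: the less uphill half has its saddle points at a median of 67%, the other half at 72%: in this class the bonds have come less far at the saddle points of the less uphill steps; this step is of the less uphill half. Beside two other classes computed alike, from the most downhill on, each with its median reaction energy and the median of how far the bonds have come at its saddle points: 166 steps of the kind a 1,3-dipolar cycloaddition of a nitrile ylide to an alkene: -61.9 kcal/mol, 23%; 97 steps of the kind a transfer of two hydrogens from an amine borane to a carbonyl group: -15.3 kcal/mol, 38%; this step's own class, 158 steps: +18.8 kcal/mol, 69%. Over the steps of this step's class the bond in O6-C1's place is the further along at the saddle point in 78 of every 100, the one in C1-C5's place in 0; in 22 the two are level or no call can be made; for this step no call can be made. In this step's class the bonds have come within 5 points of the class's median in eight of ten or more of the steps: so much to allow for on a next step of the class; less far the less uphill that next step is. B3LYP-D3(BJ)/def2-SVP puts this step's reaction energy too high: on the same geometries ωB97M-V/def2-TZVP gives +9.9 kcal/mol. At ωB97M-V/def2-TZVP the median reaction energy for this step's class would be about +12 kcal/mol in place of +18.8 kcal/mol. At ωB97M-V/def2-TZVP the median reaction energy for the 1,3-dipolar cycloaddition of a nitrile ylide to an alkene would be about -70 kcal/mol in place of -61.9 kcal/mol.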